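`CCC/C(C)=[C:6]1\[CH2:3][C:9](=O)[O:1]1`

Let us take this slowly and begin with what is on the board. The molecule on the left carries a four-membered ring and an exocyclic double bond. Going round the ring, O1 is bonded to C9 and to C6. C9 is a carbonyl carbon, with its own oxygen outside the ring, and it is joined to the methylene C3. C3 is bonded in turn to C6, and C6 is the ring carbon that holds the double bond to a carbon bearing a methyl group and a propyl group. Here is the step as drawn: `CCC/C(C)=[C:6]1\[CH2:3][C:9](=O)[O:1]1>>CCCC(C)=[C:6]=[CH2:3].O=[C:9]=[O:1]`

The step drawn here, read from left to right, is a loss of carbon dioxide from a 4-alkylidene beta-lactone to an allene.

On the right stand two molecules. In the allene, C6 is the central carbon, between C3 and the carbon with the methyl and propyl groups. In carbon dioxide, C9 sits between O1 and the oxygen that was the carbonyl oxygen. Reading across the arrow, two bonds break, C3-C9 and O1-C6. The two share no atom. C3-C6 rises to a double bond, and C9-O1 rises to a double bond. The double bond on C6 that lies outside the ring is drawn on both sides.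

We will follow the two breaking bonds along the path by length and bond order, and bond orders are Wiberg bond orders in the IAO basis. Once energies come in, unless something else is named, an energy here is an electronic energy at B3LYP-D3(BJ)/def2-SVP in the gas phase, and a barrier is counted from the minimum at the reactant end of the path.

We put our eye on C3-C9 and O1-C6: 1% into the stretch of the path in which the bonds change, the electronic energy at B3LYP-D3(BJ)/def2-SVP in the gas phase stands at 8.8 kcal/mol above the minimum at the reactant end of the path; C3-C9 is 1.53 Å long (bond order 0.93), O1-C6 is 1.58 Å long (0.86).

Where does the transition state lie? The transition state comes at 57% of the stretch of the path in which the bonds change, and the two breaking bonds have made 61% of their change in bond order at the transition state, on average: by that measure (under 40% early, over 60% late) it is late; where it lies on the way, in per cent of the stretch, is another measure.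

How high is the climb to it? The calculation puts the step at a barrier of 45.1 kcal/mol in electronic energy above the minimum at the reactant end of the path at B3LYP-D3(BJ)/def2-SVP in the gas phase. Right beside it stands a barrier of 48.6 kcal/mol in electronic energy above the minimum at the reactant end of the path at ωB97M-V/def2-TZVP//B3LYP-D3(BJ)/def2-SVP in the gas phase.

The path runs in one stage.

Do the two breaking bonds change together or one after the other? Along the path O1-C6 changes before C3-C9. O1-C6 reaches half of its change at 40% of the stretch of the path in which the bonds change, and C3-C9 reaches half of its change at 61% of that stretch.

Now we return to C3-C9 and O1-C6 on the far side of the transition state: 97% into the stretch of the path in which the bonds change, the electronic energy at B3LYP-D3(BJ)/def2-SVP in the gas phase stands at 21.9 kcal/mol above the minimum at the reactant end of the path; C3-C9 is 2.24 Å long (bond order 0.10), O1-C6 is 2.42 Å long (0.02).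

At 97% of that stretch the path is not yet at its end: the energy there lies 23.7 kcal/mol above the minimum at the product end of the path. The step as a whole carries a reaction energy in electronic energy between the minima at the two ends of the path at B3LYP-D3(BJ)/def2-SVP in the gas phase that comes to -1.8 kcal/mol.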